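The forecaster had the two drawn structures, the list of bonds that change, and the method to be used. It had no geometry of the saddle point and no energy of any kind.

The drawings themselves are quickly read. The reactant `[H]/N=[C:9]1\CO[CH:2]1/[CH:6]=[N:1]/[H]` is a four-membered ring holding one oxygen atom. C9 is a ring carbon with an imine nitrogen outside the ring. C2 is the neighbouring ring carbon, bonded to the ring oxygen, and it carries a side chain, C6 with its double bond to N1. The product `[H]/N=[C:9]1\CO[CH:2]=[CH:6][NH:1]1` is a six-membered ring. To get from one drawing to the other, C9-C2 breaks and N1-C9 forms. N1-C6 drops to a single bond, and C2-C6 rises to a double bond. The four reacting atoms C9, C2, C6 and N1 make up a ring of four at the transition state. In effect C9 changes its partner, from C2 to N1, and N1 ends up as a ring amine.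

The forecaster reasoned that the groups around the reacting atoms should help. It thought that the ring oxygen could feed electron density to C2 as the old bond stretched. It thought that the imine on C9 would make that carbon a good target for the lone pair on N1. The forecaster also expected the opening of the small ring to bring the cost down. Against this, the forecaster argued that breaking a carbon-carbon bond and making a carbon-nitrogen bond in one motion would be costly, and that C9 would have to sit at an awkward angle over the three-atom fragment. On balance it expected a barrier that these helping features would trim. The forecaster judged that bond breaking and bond making should be coupled, that both partial bonds would be long and weak, and that the transition state would be central.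

Now to the calculation, geometry before energy. The saddle point shows 1.92 Å for C9-C2 and 1.74 Å for N1-C9 at the transition state. For what follows on bonding, the charges are IAO charges and the bond orders are of Wiberg's kind, in the IAO basis, at B3LYP-D3(BJ)/def2-SVP on the data set's geometries. The calculation gives a C9-C2 bond order of 0.52 at the transition state and an N1-C9 bond order of 0.59. On how far each has come: C9-C2 has made 46% of its change in bond order, and N1-C9 has made 53% of its change in bond order. The other two bonds of the four-atom ring show an N1-C6 bond order of 1.77 and a C2-C6 bond order of 1.08. The charges put C9 with a charge of 0.24 e, N1 with a charge of -0.24 e and C2 with a charge of -0.12 e.

For the energies a convention is needed: unless something else is named, an energy here is an electronic energy at B3LYP-D3/TZVP in the gas phase, and a barrier is counted from the reactant as the data set optimised it on its own. The saddle point and the energies, at B3LYP-D3/TZVP, come from the RGD1 data set, which assigned the saddle point to this reaction with a trained classifier and reports no path followed from it at a DFT level; ours, on the data set's geometries, are the bond orders and charges, at B3LYP-D3(BJ)/def2-SVP. The data set lists this step in the opposite direction: the side told here as the reactant is the one that it lists as the product, and the barrier told here is counted from the data set's own energies of the saddle point and of that side.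

For the ring expansion the calculation gives a barrier of 59.3 kcal/mol in electronic energy at B3LYP-D3/TZVP in the gas phase (above the reactant as the data set optimised it on its own). For the balance between the two sides it gives a reaction energy of -29.2 kcal/mol in electronic energy at B3LYP-D3/TZVP in the gas phase (between the molecules of the two sides, each as the data set optimised it on its own). For the way back, from the six-membered ring to the four-membered one, it gives an 88.4 kcal/mol reverse barrier in electronic energy at B3LYP-D3/TZVP in the gas phase (above the product as the data set optimised it on its own).

That leaves the verdicts, item by item. On the height of the barrier: the blind forecast of 38.0 kcal/mol for the barrier in electronic energy at B3LYP-D3/TZVP in the gas phase (above the reactant as the data set optimised it on its own) came out 21.3 kcal/mol too low. On the breaking bond: the blind forecast of 2.15 Å for C9-C2 at the transition state came out 0.23 Å too long. On the forming bond: the forecast of 2.20 Å for N1-C9 came out 0.46 Å too long. On the place of the saddle point between the two sides: the blind forecast that the transition state would be central holds: this is a central transition state.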